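Exam question: how high is the barrier of the step `COc1ccc(/[CH:1]=[CH:8]/[O:2][CH2:9][CH:4]=[CH2:7])cc1>>COc1ccc([C@@H:1]([CH2:7][CH:4]=[CH2:9])[CH:8]=[O:2])cc1`, and which numbers can be quoted for it?

The ring of atoms in which the bonds change runs C1, C8, O2, C9, C4, C7 and back to C1, six atoms in all. C1-C7 forms and O2-C9 breaks. C1-C8 drops to a single bond, and C8-O2 rises to a double bond. C4-C7 drops to a single bond, and C9-C4 rises to a double bond. In the product, C1 carries the methoxyphenyl ring, the new allyl chain and the aldehyde carbon C8. At the transition state, the six atoms of the ring lie in a boat.

As drawn, from left to right, this step is a Claisen-type [3,3]-sigmatropic rearrangement of an allyl vinyl or allyl aryl ether, sulfide or amine.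

How high does that saddle point stand above the reactant? What becomes of the number when the kind of energy, the level of theory or the medium is exchanged?

Throughout, unless something else is named, an energy here is an electronic energy at ωB97M-V/def2-TZVP on geometries from B3LYP-D3(BJ)/def2-SVP in the gas phase and a barrier is counted from the reactant at its lowest located minimum. On that footing, the calculation gives a barrier of 35.5 kcal/mol in electronic energy above the reactant at its lowest located minimum at ωB97M-V/def2-TZVP//B3LYP-D3(BJ)/def2-SVP in the gas phase.

Now the kind of energy. The first entry on the way is a barrier of 33.6 kcal/mol in electronic energy with zero-point energy above the reactant at its lowest located minimum at ωB97M-V/def2-TZVP//B3LYP-D3(BJ)/def2-SVP in the gas phase. The enthalpy of activation is the enthalpy of the transition state minus that of the reactant. The next entry on the way is a barrier of 33.4 kcal/mol in enthalpy above the reactant at its lowest located minimum at ωB97M-V/def2-TZVP//B3LYP-D3(BJ)/def2-SVP in the gas phase. The free energy then comes in as a barrier of 34.4 kcal/mol in free energy (harmonic, 1 atm) above the reactant at its lowest located minimum at ωB97M-V/def2-TZVP//B3LYP-D3(BJ)/def2-SVP in the gas phase. The other standard state brings a barrier of 34.4 kcal/mol in free energy (harmonic, 1 M) above the reactant at its lowest located minimum at ωB97M-V/def2-TZVP//B3LYP-D3(BJ)/def2-SVP in the gas phase. Treating the low modes separately yields a barrier of 34.2 kcal/mol in free energy (low modes after Grimme, 1 atm) above the reactant at its lowest located minimum at ωB97M-V/def2-TZVP//B3LYP-D3(BJ)/def2-SVP in the gas phase. The final form of the number is a barrier of 34.2 kcal/mol in free energy (low modes after Grimme, 1 M) above the reactant at its lowest located minimum at ωB97M-V/def2-TZVP//B3LYP-D3(BJ)/def2-SVP in the gas phase.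

What happens on the same geometries with other levels of theory? Side by side, the barrier in electronic energy above the reactant at its lowest located minimum in the gas phase, always with the saddle point and the minima on both sides as optimised at B3LYP-D3(BJ)/def2-SVP, comes to 28.9 kcal/mol at B3LYP-D3(BJ)/def2-SVP, 26.9 kcal/mol at B3LYP-D3(BJ)/def2-TZVP, 32.5 kcal/mol at PBE0-D3(BJ)/def2-SVP, 34.0 kcal/mol at ωB97X-D/6-311+G(d,p) and 35.5 kcal/mol at ωB97M-V/def2-TZVP. Measured against the level of the geometries, in electronic energy in the gas phase, the change from B3LYP-D3(BJ)/def2-SVP to B3LYP-D3(BJ)/def2-TZVP//B3LYP-D3(BJ)/def2-SVP lowers the barrier, counted from the reactant at its lowest located minimum, by 2.0 kcal/mol. Next, in electronic energy in the gas phase, the change from B3LYP-D3(BJ)/def2-SVP to PBE0-D3(BJ)/def2-SVP//B3LYP-D3(BJ)/def2-SVP raises the barrier, counted from the reactant at its lowest located minimum, by 3.6 kcal/mol. Then, in electronic energy in the gas phase, the change from B3LYP-D3(BJ)/def2-SVP to ωB97X-D/6-311+G(d,p)//B3LYP-D3(BJ)/def2-SVP raises the barrier, counted from the reactant at its lowest located minimum, by 5.1 kcal/mol.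

And the medium around the molecule? For a polar continuum, the barrier, counted from the reactant at its lowest located minimum, moves by 0.6 kcal/mol on the way from the gas phase into the SMD (solvation model based on density) continuum model of acetonitrile, at B3LYP-D3(BJ)/def2-SVP, in electronic energy: the two values count as about the same. For the remaining continuum models, the barrier, counted from the reactant at its lowest located minimum, moves by 0.5 kcal/mol on the way from the gas phase into a conductor-like polarizable continuum model of toluene, at B3LYP-D3(BJ)/def2-SVP, in electronic energy: the two values count as about the same. Likewise, the barrier, counted from the reactant at its lowest located minimum, moves by 0.4 kcal/mol on the way from the gas phase into the SMD (solvation model based on density) continuum model of toluene, at B3LYP-D3(BJ)/def2-SVP, in electronic energy: the two values count as about the same.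

Where does the step lead? The path ends with a -13.0 kcal/mol reaction energy in electronic energy between the minima at the two ends of the path at B3LYP-D3(BJ)/def2-SVP in the gas phase. The calculation returns a -15.9 kcal/mol reaction energy in electronic energy between the minima at the two ends of the path at ωB97M-V/def2-TZVP//B3LYP-D3(BJ)/def2-SVP in the gas phase.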